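`COC(=O)C[N+:8](=[CH2:5])[O-:3].CO[C:4]#[CH:9]`

The ring to keep in view has five atoms, O3, N8, C5, C4 and C9, and they come from two molecules: `COC(=O)C[N+:8](=[CH2:5])[O-:3].CO[C:4]#[CH:9]>>COC(=O)C[N:8]1[CH2:5][C:4](OC)=[CH:9][O:3]1`. As drawn, from left to right, this step is a 1,3-dipolar cycloaddition of a nitrone to an alkyne. Left side, first partner: the nitrone `[CH2:5]=[N+:8]([O-:3])CC(=O)OC`. N8 carries the formal positive charge and a double bond to the methylene end C5; O3, bonded to N8, carries the formal negative charge. The remaining substituent on N8 is a methylene leading to a methyl ester, a side chain outside the ring of reacting atoms. Left side, second partner: the alkyne `[CH:9]#[C:4]OC`, methoxyacetylene, with a triple bond between C4 and C9. C4 bears the methoxy group through its oxygen, and C9 bears the terminal hydrogen. Right side: one molecule, `COC(=O)C[N:8]1[CH2:5][C:4](OC)=[CH:9][O:3]1`. Two bonds are new there. C5-C4 forms between the methylene end of the nitrone and the methoxy-bearing alkyne carbon. O3-C9 forms between the nitrone oxygen and the hydrogen-bearing alkyne carbon. As drawn, no bond is broken outright. The formal charges on N8 and O3 are gone on the product side. C5-N8 drops to a single bond, and C4-C9 drops to a double bond. For both reaction energies the reactant side's energy is taken off the product side's: a difference between the separate, relaxed molecules of the two sides; geometries, harmonic frequencies and energies are all computed at B3LYP-D3(BJ)/def2-SVP in the gas phase; the class is one in which two molecules become one; each species counts as an ideal gas at 1 atm, 298.15 K. This step's reaction energy is -57.0 kcal/mol in electronic energy and -38.7 kcal/mol in free energy: a correction of +18.3 kcal/mol. +15.1 kcal/mol is the entropy term by itself: two freely moving molecules have become one, which trades translation and rotation for vibration; the rest of the correction, +3.2 kcal/mol, is zero-point energy and thermal enthalpy. Whatever the class, over 22,021 computed steps in which two molecules become one, the largest with 28 non-hydrogen atoms, the median of the corrections is +18.1 kcal/mol and four in five fall between +16.1 kcal/mol and +19.7 kcal/mol; where no class is known, add 18.1 kcal/mol to the electronic reaction energy and keep a margin of 2.0 kcal/mol. The margin is too narrow for some kinds of joining, though, whose correction is only about 15 kcal/mol. In this class by itself 422 steps are counted: a median correction of +16.9 kcal/mol, with four in five from +15.4 kcal/mol to +18.3 kcal/mol; this step lies at the upper end of that range. The finer rule puts the reaction energy in free energy of a further step of the class at its electronic reaction energy plus 16.9 kcal/mol, margin 1.5 kcal/mol, that range's farthest reach from its median; neither margin says how accurate a reaction energy is at this level: each measures the spread of the correction. For this step the count of molecules alone leads to -38.9 kcal/mol, the calculation to -38.7 kcal/mol: a gap of 0.2 kcal/mol, inside the count's margin of 2.0 kcal/mol. The class's rule, worked likewise: -57.0 kcal/mol plus 16.9 kcal/mol gives -40.1 kcal/mol, 1.4 kcal/mol from the computed -38.7 kcal/mol, inside the class's margin of 1.5 kcal/mol; here the coarser rule comes nearer.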